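`CS/[CH:5]=[CH:3]/[CH:6]=[CH2:8].FC[CH:9]=[O:4]`

The ring in which the bonds change holds six atoms: C5, C3, C6 and C8 of the sulfur-bearing chain, and C9 and O4 of the aldehyde. The reaction as drawn is `CS/[CH:5]=[CH:3]/[CH:6]=[CH2:8].FC[CH:9]=[O:4]>>CS[C@H:5]1[CH:3]=[CH:6][CH2:8][C@@H:9](CF)[O:4]1`. As drawn, from left to right, this step is a hetero-Diels-Alder reaction of a diene with a heterodienophile. C5 carries the methylthio group, and C9 carries the fluoromethyl group. Reading the drawing from left to right, C8-C9 forms and C5-O4 forms, and these two new bonds close the ring. C9-O4 drops to a single bond, C5-C3 and C8-C6 drop to single bonds, and C6-C3 rises to a double bond. The saddle point on this path is endo.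

Which number is meant when someone speaks of the barrier of this one saddle point? What does it amount to in each kind of energy? How far does it move at other levels on the same geometries, and what does a continuum of solvent do to it?

To fix a reference, what follows is electronic energy at ωB97M-V/def2-TZVP on geometries from B3LYP-D3(BJ)/def2-SVP in the gas phase, with each barrier counted from the separated molecules, wherever nothing else is named. The starting figure for this saddle point is a 16.8 kcal/mol barrier at ωB97M-V/def2-TZVP//B3LYP-D3(BJ)/def2-SVP in the gas phase, in electronic energy, above the separated molecules.

The kinds of energy come next, one at a time. Zero-point energy enters first, and the calculation arrives at a 19.6 kcal/mol barrier at ωB97M-V/def2-TZVP//B3LYP-D3(BJ)/def2-SVP in the gas phase, in electronic energy with zero-point energy, above the separated molecules. Beside that value, going from electronic energy to electronic energy with zero-point energy at B3LYP-D3(BJ)/def2-SVP in the gas phase raises the barrier, counted from the separated molecules, by 2.8 kcal/mol. Enthalpy is the next kind, and the step carries an 18.3 kcal/mol barrier at ωB97M-V/def2-TZVP//B3LYP-D3(BJ)/def2-SVP in the gas phase, in enthalpy, above the separated molecules. Beside it, going from electronic energy to enthalpy at B3LYP-D3(BJ)/def2-SVP in the gas phase raises the barrier, counted from the separated molecules, by 1.5 kcal/mol. Free energy comes after that, with a 33.6 kcal/mol barrier at ωB97M-V/def2-TZVP//B3LYP-D3(BJ)/def2-SVP in the gas phase, in free energy (harmonic, 1 atm), above the separated molecules. Beside this figure, going from electronic energy to free energy (harmonic, 1 atm) at B3LYP-D3(BJ)/def2-SVP in the gas phase raises the barrier, counted from the separated molecules, by 16.8 kcal/mol. With the low modes treated after Grimme, the step has a 33.6 kcal/mol barrier at ωB97M-V/def2-TZVP//B3LYP-D3(BJ)/def2-SVP in the gas phase, in free energy (low modes after Grimme, 1 atm), above the separated molecules.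

The standard state of a dissolved species is the fixed reference concentration at which its free energy is quoted. Referred to such a state, the step has a 31.7 kcal/mol barrier at ωB97M-V/def2-TZVP//B3LYP-D3(BJ)/def2-SVP in the gas phase, in free energy (harmonic, 1 M), above the separated molecules. The Grimme treatment of the low modes gives a 31.7 kcal/mol barrier at ωB97M-V/def2-TZVP//B3LYP-D3(BJ)/def2-SVP in the gas phase, in free energy (low modes after Grimme, 1 M), above the separated molecules.

The same structures can also be carried through other functionals and basis sets. Across these levels, keeping the structures of the saddle point and of the minima on both sides as B3LYP-D3(BJ)/def2-SVP gave them, the barrier in electronic energy above the separated molecules in the gas phase is 10.7 kcal/mol at B3LYP-D3(BJ)/def2-SVP, 14.9 kcal/mol at B3LYP-D3(BJ)/def2-TZVP, 14.9 kcal/mol at M06-2X/6-311+G(d,p), 15.8 kcal/mol at ωB97X-D/6-311+G(d,p) and 16.8 kcal/mol at ωB97M-V/def2-TZVP. Set against the value of the geometry's own level, going from B3LYP-D3(BJ)/def2-SVP to B3LYP-D3(BJ)/def2-TZVP//B3LYP-D3(BJ)/def2-SVP, in electronic energy in the gas phase, raises the barrier, counted from the separated molecules, by 4.2 kcal/mol. The other functionals have their own shifts: going from B3LYP-D3(BJ)/def2-SVP to M06-2X/6-311+G(d,p)//B3LYP-D3(BJ)/def2-SVP, in electronic energy in the gas phase, raises the barrier, counted from the separated molecules, by 4.2 kcal/mol, and going from B3LYP-D3(BJ)/def2-SVP to ωB97X-D/6-311+G(d,p)//B3LYP-D3(BJ)/def2-SVP, in electronic energy in the gas phase, raises the barrier, counted from the separated molecules, by 5.1 kcal/mol.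

A continuum of solvent comes last. For the polar medium, at B3LYP-D3(BJ)/def2-SVP, in electronic energy, a conductor-like polarizable continuum model of acetonitrile in place of the gas phase raises the barrier, counted from the separated molecules, by 1.9 kcal/mol, and at B3LYP-D3(BJ)/def2-SVP, in electronic energy, the SMD (solvation model based on density) continuum model of acetonitrile in place of the gas phase raises the barrier, counted from the separated molecules, by 1.8 kcal/mol. For the other solvent, at B3LYP-D3(BJ)/def2-SVP, in electronic energy, the SMD (solvation model based on density) continuum model of toluene in place of the gas phase moves the barrier, counted from the separated molecules, by 0.9 kcal/mol: the two values count as about the same.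

The path leads to the closed ring of `CS[C@H]1C=CC[C@@H](CF)O1`. The step has a reaction energy of -25.9 kcal/mol at ωB97M-V/def2-TZVP//B3LYP-D3(BJ)/def2-SVP in the gas phase, in electronic energy, between the minima at the two ends of the path. The calculation also gives a reaction energy of -23.7 kcal/mol at B3LYP-D3(BJ)/def2-SVP in the gas phase, in electronic energy, between the minima at the two ends of the path.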